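Let us put the whole step on the board and read it slowly: `C=C[N:5]=[N+:1]=[N-:7].C[C:4]#[C:8]c1cccnc1>>C=C[n:5]1[n:1][n:7][c:8](-c2cccnc2)[c:4]1C`. We begin with the azide. N5 is the nitrogen that carries the vinyl group, so a carbon-carbon double bond stands right next to a reacting atom. N1 is the middle nitrogen, bonded to N5 and N7, and as drawn it bears the formal positive charge. N7 is the terminal nitrogen, with the formal negative charge and no substituent at all.

Now the alkyne. C4 and C8 are the two carbons of the triple bond. C4 carries a methyl group. C8 carries the pyridine ring, attached through a ring carbon that is not next to the ring nitrogen.

The step drawn here, read from left to right, is a 1,3-dipolar cycloaddition of an azide to an alkyne.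

Reading across the arrow, we see two bonds form: N5-C4 and N7-C8. The vinyl group stays on N5, the methyl group stays on C4 and the pyridine ring stays on C8. So the methyl-bearing C4 is bonded to the vinyl-bearing N5 in the drawn product. The new ring in that drawing has five members, three nitrogens and two carbons.

That is what the drawing gives us. For what comes now we fix our terms. What follows is electronic energy at B3LYP-D3(BJ)/def2-SVP in the gas phase wherever nothing else is named, with each barrier counted from the complex of the two partners. In addition, by bond order is meant the Wiberg bond order in the IAO basis, by charge the IAO charge.

The path runs in one stage. Let us look at N5 and C4, and at N7 and C8: at 25% of the stretch of the path in which the bonds change the electronic energy at B3LYP-D3(BJ)/def2-SVP in the gas phase is 21.8 kcal/mol above the complex of the two partners, with N5-C4 at 2.28 Å (bond order 0.20), N7-C8 at 2.25 Å (0.23).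

Where does the transition state lie? The transition state comes at 30% of the stretch of the path in which the bonds change. How far have the bond changes come at that point? Judged by how far the bond changes have come at the transition state, 21% on average (under 40% early, over 60% late), the transition state is early; the per cent of the stretch says where it lies on the way, which is another measure. How high does the saddle point stand? The calculation puts it at a barrier of 22.1 kcal/mol in electronic energy above the complex of the two partners at B3LYP-D3(BJ)/def2-SVP in the gas phase. Right beside it we write a barrier of 26.7 kcal/mol in electronic energy above the complex of the two partners at ωB97M-V/def2-TZVP//B3LYP-D3(BJ)/def2-SVP in the gas phase.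

Now back to the atoms N5, C4, N7 and C8: at 51% of the stretch of the path in which the bonds change the electronic energy at B3LYP-D3(BJ)/def2-SVP in the gas phase is 16.1 kcal/mol above the complex of the two partners, with N5-C4 at 2.04 Å (bond order 0.50), N7-C8 at 1.91 Å (0.60).

The point at 51% of that stretch is not the path's end: its energy stands 79.3 kcal/mol above the minimum at the product end of the path. The calculation gives a reaction energy of -63.2 kcal/mol in electronic energy between the minima at the two ends of the path at B3LYP-D3(BJ)/def2-SVP in the gas phase.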